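The structures as drawn, `Cc1ccc(/[C:6](=[CH:2]/[CH-:9][N+:4]#[C:7]C)[CH3:5])cc1>>Cc1ccc([C:6](/[CH:2]=[CH:9]\[N:4]=[CH:7]\C)=[CH2:5])cc1`, put a methyl group on C7 and a para-tolyl group on C6, and C6 also bears C5, the methyl carbon that carries H5. As drawn, from left to right, this step is a [1,6] shift of hydrogen from a methyl group, cis to the dipole on the far carbon of the vinyl group, to the nitrile carbon of a C-vinyl nitrile ylide, giving a 2-azatriene. In the reactant, C7 is joined to N4 by a triple bond, and N4 bears the formal positive charge. The neighbouring carbon C9 bears one hydrogen and the formal negative charge. C9 is singly bonded to C2, which bears one hydrogen and a double bond to C6. The chain from C5 to C7 runs through C6, C2, C9 and N4, four atoms between the carbon that gives up H5 and the carbon that receives it. In the step one bond breaks, H5-C5, and one bond forms, H5-C7. C5-C6 rises to a double bond, C2-C9 rises to a double bond, and C6-C2 drops to a single bond. The product bears no formal charges: C5 is now a methylene end, and C7 bears the former H5 beside its methyl group and a double bond to N4. In this class one molecule passes through the saddle point; level, geometries and harmonic frequencies: B3LYP-D3(BJ)/def2-SVP, gas phase; both barriers count from the reactant at its lowest located minimum. At absolute zero the vibrations still hold energy, the zero-point energy; its change up to the saddle point corrects the electronic barrier. This step's barrier goes from 12.4 kcal/mol in electronic energy to 10.2 kcal/mol with zero-point energy: by -2.2 kcal/mol. Among 166 steps of this class the correction runs from -2.5 kcal/mol to -2.0 kcal/mol in four cases of five, with -2.2 kcal/mol as its median; the step told here lies inside that range. Expect a further step's barrier with zero-point energy to be its electronic barrier less 2.2 kcal/mol, with a margin of 0.3 kcal/mol, as in at least four of five counted steps of the class. Applied here the rule yields 10.2 kcal/mol, the calculation 10.2 kcal/mol; that leaves 0.0 kcal/mol, which is inside the margin.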